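`O=C(C(F)(F)F)[C:1]1=[C:9](Cl)[C:4](=[O:2])[C:5](=[O:7])[O:10]1`

How high is the barrier of the step below, and how far does that number move with the level of theory and the medium? The reactant is a five-membered ring of C1, C9, C4, C5 and O10. C1 carries the trifluoroacetyl group and is double-bonded to C9, which bears chlorine. C4 and C5 are neighbouring carbonyl carbons, with O2 on C4 and O7 on C5, and O10 links C5 to C1. The step is drawn as `O=C(C(F)(F)F)[C:1]1=[C:9](Cl)[C:4](=[O:2])[C:5](=[O:7])[O:10]1>>[O+:7]#[C-:5].O=C(C(F)(F)F)[C:1](=[O:10])[C:9](Cl)=[C:4]=[O:2]`. The step drawn here, read from left to right, is a loss of carbon monoxide from a furan-2,3-dione to an alpha-oxoketene. As drawn, two bonds break, O10-C5 and C5-C4, and C5 leaves with O7 as carbon monoxide. O10-C1 rises to a double bond, C4-C9 rises to a double bond, C5-O7 rises to a triple bond, and C9-C1 drops to a single bond.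

The forecaster expected the chlorine and the trifluoroacetyl group to withdraw electron density and so assist the fragmentation. It expected the polarized C5-C4 bond between two carbonyl carbons to be weak. The forecaster reasoned that two sigma bonds would break in one transition state, with only partial compensation from the new bonds. The forecaster judged that these effects should set the height of the barrier. For the reaction energy, the forecaster reasoned that forming carbon monoxide would pay for the broken bonds only in part. It expected the cumulated ketene and its chain of carbonyl groups to be less stable than the closed conjugated ring, so that the fragmentation should be uphill in electronic energy.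

The height of the climb now needs a number. Unless something else is named, an energy here is an electronic energy at ωB97M-V/def2-TZVP on geometries from B3LYP-D3(BJ)/def2-SVP in the gas phase, and a barrier is counted from the reactant at its lowest located minimum. The calculation arrives at a barrier in electronic energy above the reactant at its lowest located minimum at ωB97M-V/def2-TZVP//B3LYP-D3(BJ)/def2-SVP in the gas phase that comes to 29.1 kcal/mol. On the height, the blind forecast of 31.0 kcal/mol for the barrier in electronic energy above the reactant at its lowest located minimum at ωB97M-V/def2-TZVP//B3LYP-D3(BJ)/def2-SVP in the gas phase lies 1.9 kcal/mol over the calculated value and counts as a hit.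

Other levels come next: on the geometries optimised at B3LYP-D3(BJ)/def2-SVP, the saddle point's and those of the minima on both sides, the barrier in electronic energy above the reactant at its lowest located minimum in the gas phase comes to 30.4 kcal/mol at B3LYP-D3(BJ)/def2-SVP, 30.0 kcal/mol at B3LYP/6-31G(d), 29.4 kcal/mol at B3LYP-D3(BJ)/6-31G(d), 30.7 kcal/mol at M06-2X/def2-TZVP and 29.1 kcal/mol at ωB97M-V/def2-TZVP. One comparison starts from the geometry's own level: in electronic energy in the gas phase, the change from B3LYP-D3(BJ)/def2-SVP to B3LYP/6-31G(d)//B3LYP-D3(BJ)/def2-SVP moves the barrier, counted from the reactant at its lowest located minimum, by 0.4 kcal/mol, which counts as about the same. A second comparison runs the same way: in electronic energy in the gas phase, the change from B3LYP-D3(BJ)/def2-SVP to B3LYP-D3(BJ)/6-31G(d)//B3LYP-D3(BJ)/def2-SVP moves the barrier, counted from the reactant at its lowest located minimum, by 1.0 kcal/mol, which counts as about the same. A third closes the set: in electronic energy in the gas phase, the change from B3LYP-D3(BJ)/def2-SVP to M06-2X/def2-TZVP//B3LYP-D3(BJ)/def2-SVP moves the barrier, counted from the reactant at its lowest located minimum, by 0.3 kcal/mol, which counts as about the same.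

The medium comes last. For acetonitrile, going from the gas phase to a conductor-like polarizable continuum model of acetonitrile at B3LYP-D3(BJ)/def2-SVP, in electronic energy, raises the barrier, counted from the reactant at its lowest located minimum, by 2.8 kcal/mol, and going from the gas phase to the SMD (solvation model based on density) continuum model of acetonitrile at B3LYP-D3(BJ)/def2-SVP, in electronic energy, raises the barrier, counted from the reactant at its lowest located minimum, by 4.1 kcal/mol. For toluene, going from the gas phase to a conductor-like polarizable continuum model of toluene at B3LYP-D3(BJ)/def2-SVP, in electronic energy, raises the barrier, counted from the reactant at its lowest located minimum, by 1.5 kcal/mol, and going from the gas phase to the SMD (solvation model based on density) continuum model of toluene at B3LYP-D3(BJ)/def2-SVP, in electronic energy, raises the barrier, counted from the reactant at its lowest located minimum, by 2.1 kcal/mol.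

The step comes with a reaction energy of 22.1 kcal/mol in electronic energy between the minima at the two ends of the path at B3LYP-D3(BJ)/def2-SVP in the gas phase. The path also carries a reaction energy of 14.9 kcal/mol in electronic energy between the minima at the two ends of the path at ωB97M-V/def2-TZVP//B3LYP-D3(BJ)/def2-SVP in the gas phase. The products show a reaction energy of 12.1 kcal/mol in electronic energy between the separate, relaxed molecules of the two sides at ωB97M-V/def2-TZVP//B3LYP-D3(BJ)/def2-SVP in the gas phase. The blind forecast of 9.0 kcal/mol for the reaction energy in electronic energy between the separate, relaxed molecules of the two sides at ωB97M-V/def2-TZVP//B3LYP-D3(BJ)/def2-SVP in the gas phase lies 3.1 kcal/mol under the calculated value.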